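`CC/[CH:8]=[N+:4](/C)[O-:1].CCO[C:5]#[CH:9]>>CCO[C:5]1=[CH:9][O:1][N:4](C)[C@H:8]1CC`

`CC/[CH:8]=[N+:4](/C)[O-:1].C1CC1[C:5]#[CH:9]>>CC[C@H:8]1[N:4](C)[O:1][CH:9]=[C:5]1C1CC1`

The two reactions drawn here belong to one class: read from left to right, each is a 1,3-dipolar cycloaddition of a nitrone to an alkyne.

The single change between the two structures lies on the alkyne: the ethoxy member carries an ethoxy group on C5, joined through its oxygen, and the cyclopropyl member carries a cyclopropyl ring there, joined through one ring carbon. The other partner is the same in both, a nitrone in which C8 bears an ethyl group and a hydrogen, N4 bears a methyl group and a formal positive charge, and O1 bears a formal negative charge. In each alkyne, C5 is triply bonded to C9, and C9 carries a hydrogen. For both members, two bonds form: C8-C5 and O1-C9. No drawn bond breaks. C8-N4 drops to a single bond, and C5-C9 drops to a double bond. The varied group stands directly on a reacting atom, C5, which gains the new bond to C8. Each product is a neutral five-membered ring in which O1 is bonded to N4 and a double bond joins C5 and C9. The ethyl group remains on C8, now a stereocentre, the methyl group on N4, and the ethoxy or cyclopropyl group on C5.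

The numbers compared are electronic energies in the gas phase; for either member a barrier is the height above the separated molecules; at 1.0 kcal/mol or less a gap counts as too close to call; one set of geometries, from B3LYP-D3(BJ)/def2-SVP, serves both levels.

The ethoxy member comes to a barrier of 9.9 kcal/mol at B3LYP-D3(BJ)/def2-SVP, the cyclopropyl member to one of 11.3 kcal/mol: the ethoxy member has the lower barrier, by 1.4 kcal/mol.

The ethoxy member's barrier stands at 14.8 kcal/mol and the cyclopropyl member's at 15.9 kcal/mol at ωB97M-V/def2-TZVP; the ethoxy member's is the lower by 1.1 kcal/mol.

The change from B3LYP-D3(BJ)/def2-SVP to ωB97M-V/def2-TZVP moves the ethoxy member's barrier by +4.9 kcal/mol and the cyclopropyl member's by +4.6 kcal/mol; the cyclopropyl member's barrier less the ethoxy member's makes a gap of +1.4 kcal/mol before the change and of +1.1 kcal/mol after, a move of 0.3 kcal/mol.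

Across 326 counted pairs of 329 reactions in this class, 4.8 kcal/mol is the median size of a barrier's move and 0.5 kcal/mol that of a gap's; eight of ten gaps move by 0.9 kcal/mol or less; 221 of the pairs have a gap that is called at B3LYP-D3(BJ)/def2-SVP: at ωB97M-V/def2-TZVP the order is kept in 181 of these, turned round in 1 and too close to call in 39; this pair is one of those counted.

Should a further pair of this class come up, carry the gap over from B3LYP-D3(BJ)/def2-SVP to ωB97M-V/def2-TZVP unchanged and allow 0.9 kcal/mol, which covers eight cases of ten; the barriers themselves move at least twice as far: 4.8 kcal/mol in the median against 0.5 kcal/mol; these numbers are on the change of level alone, not on how true either level is.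

With 0.3 kcal/mol, the move of this pair's gap lies within the allowance of 0.9 kcal/mol; and the order stands: the lower barrier is the ethoxy member's at B3LYP-D3(BJ)/def2-SVP and at ωB97M-V/def2-TZVP.

How often such an estimate holds was counted on some computed cases of the class; for further cases it may hold less often.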